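Begin at the reactant end of the path, where every bond still stands as drawn, and believe only what the drawing shows: `C1CC(/[N:6]=[CH:5]/[CH:8]=[N+:1]=[N-:3])C1>>C1CC([n:6]2[n:3][n:1][cH:8][cH:5]2)C1`. As drawn, from left to right, this step is a ring closure of an alpha-diazoimine to a 1,2,3-triazole. The reactant carries a four-membered carbon ring. That ring hangs on N6, the imine nitrogen. N6 is double-bonded to C5, C5 is singly bonded to C8, C8 is double-bonded to N1, and N1 is double-bonded to N3. C5 and C8 each carry one hydrogen, on both sides of the arrow. So the chain runs N6, C5, C8, N1, N3, and its two ends are N6 and N3. Nothing joins those two ends in the reactant. In the product they are bonded: N6-N3 forms and closes the ring. The drawn product has a five-membered ring. Inside the chain lie N6-C5, C5-C8 and N1-N3, and a sceptic keeps an eye on each of them.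

The arrow gives the two ends and keeps silent on what lies between them. Any height needs its terms stated: unless something else is named, an energy here is an electronic energy at B3LYP-D3(BJ)/def2-SVP in the gas phase, and a barrier is counted from the minimum at the reactant end of the path. Any strength of a bond needs them as well: charges are IAO charges and bond orders are Wiberg bond orders in the IAO basis.

Where does the transition state lie? The transition state lies at 31% of the stretch of the path in which the bonds change. How far apart are N6 and N3 there, and what bond order joins them? 31% into the stretch of the path in which the bonds change, the electronic energy at B3LYP-D3(BJ)/def2-SVP in the gas phase stands at 7.5 kcal/mol above the minimum at the reactant end of the path; N6-N3 is 2.28 Å long (bond order 0.32). How high is that climb? The calculation gives a barrier of 7.5 kcal/mol in electronic energy above the minimum at the reactant end of the path at B3LYP-D3(BJ)/def2-SVP in the gas phase. Beside it stands a barrier of 9.5 kcal/mol in electronic energy above the minimum at the reactant end of the path at ωB97M-V/def2-TZVP//B3LYP-D3(BJ)/def2-SVP in the gas phase. Is this transition state early or late, going by the bond change? Judged by how far the bond change has come at the transition state, 21% (under 40% early, over 60% late), the transition state is early; the per cent of the stretch says where it lies on the way, which is another measure. The path runs in one stage.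

The new bond N6-N3 is the one to keep watching. At what place on the path is it half changed? N6-N3 is half changed at 63% of the stretch of the path in which the bonds change. How long is N6-N3 at a point further on, and what is its bond order? 76% into the stretch of the path in which the bonds change, the electronic energy at B3LYP-D3(BJ)/def2-SVP in the gas phase stands at 0.1 kcal/mol below the minimum at the reactant end of the path; N6-N3 is 1.72 Å long (bond order 0.85). The point at 76% of that stretch is not the path's end: its energy stands 22.4 kcal/mol above the minimum at the product end of the path. The step as a whole has a reaction energy in electronic energy between the minima at the two ends of the path at B3LYP-D3(BJ)/def2-SVP in the gas phase that comes to -22.5 kcal/mol.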